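A: Four bonds are at stake in `O=[c:7]1[o:1][n:2][c:4](-[c:8]2ccoc2)[o:5]1>>O=[C:7]=[O:1].c1c[c:8]([N:2]=[C:4]=[O:5])co1`: C8-N2 forms, while C8-C4, N2-O1 and C7-O5 break.

B: Where does that leave the ring?

A: The five-membered ring of O1, N2, C4, O5 and C7 opens in two places, at N2-O1 and at C7-O5. C7 departs with O1 and its exocyclic oxygen as carbon dioxide. The furan ring, attached through C8, moves from C4 to N2. C4 keeps O5, and C4-O5 rises to a double bond.

The step drawn here, read from left to right, is a loss of carbon dioxide from a dioxazolone to an isocyanate (the Lossen type).

B: At which level were these structures found?

A: The saddle point and the minima on both sides were optimised at B3LYP-D3(BJ)/def2-SVP. Every other level here is a single point on those geometries.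

B: Then two questions stay open. How high is the barrier at the geometry's own level, and what do the two single points give for this saddle point?

A: What follows is electronic energy at B3LYP-D3(BJ)/def2-SVP in the gas phase wherever nothing else is named, with each barrier counted from the reactant at its lowest located minimum. For this step, the calculation finds a barrier in electronic energy above the reactant at its lowest located minimum at B3LYP-D3(BJ)/def2-SVP in the gas phase that comes to 41.4 kcal/mol.

B: And the first single point?

A: That one gives a barrier in electronic energy above the reactant at its lowest located minimum at M06-2X/6-31G(d)//B3LYP-D3(BJ)/def2-SVP in the gas phase that comes to 51.6 kcal/mol.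

B: The second?

A: Here the step has a barrier in electronic energy above the reactant at its lowest located minimum at ωB97X-D/6-311+G(d,p)//B3LYP-D3(BJ)/def2-SVP in the gas phase that comes to 42.4 kcal/mol.

B: Now the two ends of the path. What separates the ring compound from carbon dioxide and the isocyanate?

A: At the geometry's own level, the step comes with a -38.7 kcal/mol reaction energy in electronic energy between the separate, relaxed molecules of the two sides at B3LYP-D3(BJ)/def2-SVP in the gas phase. The first single point gives a -29.7 kcal/mol reaction energy in electronic energy between the separate, relaxed molecules of the two sides at M06-2X/6-31G(d)//B3LYP-D3(BJ)/def2-SVP in the gas phase. The second gives a -41.6 kcal/mol reaction energy in electronic energy between the separate, relaxed molecules of the two sides at ωB97X-D/6-311+G(d,p)//B3LYP-D3(BJ)/def2-SVP in the gas phase.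

B: Back to the barrier. Setting the first single point beside the geometry's own level, how large is the shift?

A: Set against B3LYP-D3(BJ)/def2-SVP, M06-2X/6-31G(d)//B3LYP-D3(BJ)/def2-SVP raises the barrier, counted from the reactant at its lowest located minimum, by 10.2 kcal/mol, both in electronic energy in the gas phase.

B: And the second single point?

A: Set against B3LYP-D3(BJ)/def2-SVP, ωB97X-D/6-311+G(d,p)//B3LYP-D3(BJ)/def2-SVP moves the barrier, counted from the reactant at its lowest located minimum, by 1.0 kcal/mol, which counts as about the same, both in electronic energy in the gas phase.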